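Bonds to make and break in `CCC(=O)/[C:7](C)=[S+:9]/[O-:5].CC(=O)[C:6]#[CH:8]>>CCC(=O)[C@@:7]1(C)[S:9][O:5][CH:8]=[C:6]1C(C)=O`: two form, C7-C6 and O5-C8, and none is drawn as breaking outright. C7-S9 drops to a single bond. C6-C8 is triple on the left and double on the right. Reading the left side: C7 carries a methyl group and a propanoyl group and is double-bonded to S9; S9 bears the formal plus charge, and O5, attached to it, the formal minus. In the other partner, `[CH:8]#[C:6]C(C)=O`, C6 carries an acetyl group and C8 carries a hydrogen. So the three atoms C7, S9 and O5 of one partner meet the two alkyne carbons of the other, with C7 going to the acetyl-bearing carbon C6 and O5 going to the hydrogen-bearing end C8. The product `CCC(=O)[C@@:7]1(C)[S:9][O:5][CH:8]=[C:6]1C(C)=O` is a five-membered ring with sulfur and oxygen adjacent. C7 has become a stereocentre that holds the methyl and propanoyl groups.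

The step drawn here, read from left to right, is a 1,3-dipolar cycloaddition of a sulfine (a thiocarbonyl oxide) to an alkyne. This sulfine has two forms, and this step starts from the one with the larger group on carbon across from the oxygen; its barrier and reaction energy count from that form alone.

Open questions for later me. How high is the saddle point of this step? From which zero is that height counted, and how far does the figure move when the zero moves? How far does it move when the same geometries go to other levels of theory? And where does the step end up in energy?

Convention for these notes: unless something else is named, an energy here is an electronic energy at ωB97M-V/def2-TZVP on geometries from B3LYP-D3(BJ)/def2-SVP in the gas phase and a barrier is counted from the separated molecules. On that footing the calculation gives a 19.6 kcal/mol barrier at ωB97M-V/def2-TZVP//B3LYP-D3(BJ)/def2-SVP in the gas phase, in electronic energy, above the separated molecules. That is one correct number for this saddle point, and there are others. The two partners also form a complex at the reactant end of the path, and that minimum is a zero of its own. Counted from that complex, the same saddle point carries a 27.3 kcal/mol barrier at ωB97M-V/def2-TZVP//B3LYP-D3(BJ)/def2-SVP in the gas phase, in electronic energy, above the complex of the two partners. For the gap between the two zeros, counted from the complex of the two partners the barrier in electronic energy at B3LYP-D3(BJ)/def2-SVP in the gas phase is 11.5 kcal/mol higher than counted from the separated molecules. The depth of the complex is no sharp number here: in a double-zeta basis close partners borrow each other's basis functions, and that lowers both the complex and the transition state by a few kcal/mol against the separated molecules.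

Now leave the zero at the separated molecules and change the level of theory. Across the levels, with the saddle point and the minima on both sides kept as optimised at B3LYP-D3(BJ)/def2-SVP, the barrier in electronic energy above the separated molecules in the gas phase comes to 7.8 kcal/mol at B3LYP-D3(BJ)/def2-SVP, 7.8 kcal/mol at B3LYP-D3(BJ)/6-31G(d), 19.9 kcal/mol at M06-2X/def2-TZVP, 16.2 kcal/mol at PBE0-D3(BJ)/def2-TZVP and 19.6 kcal/mol at ωB97M-V/def2-TZVP. Each of these can be set against the geometry's own level, one at a time. Start with the same functional in another basis set: in electronic energy in the gas phase, the change from B3LYP-D3(BJ)/def2-SVP to B3LYP-D3(BJ)/6-31G(d)//B3LYP-D3(BJ)/def2-SVP moves the barrier, counted from the separated molecules, by 0.0 kcal/mol: the two values count as about the same. Next, in electronic energy in the gas phase, the change from B3LYP-D3(BJ)/def2-SVP to PBE0-D3(BJ)/def2-TZVP//B3LYP-D3(BJ)/def2-SVP raises the barrier, counted from the separated molecules, by 8.4 kcal/mol. And for the remaining one, in electronic energy in the gas phase, the change from B3LYP-D3(BJ)/def2-SVP to M06-2X/def2-TZVP//B3LYP-D3(BJ)/def2-SVP raises the barrier, counted from the separated molecules, by 12.1 kcal/mol.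

That leaves the last question, the end of the path. The step has a reaction energy of -54.4 kcal/mol at B3LYP-D3(BJ)/def2-SVP in the gas phase, in electronic energy, between the minima at the two ends of the path. It also has a reaction energy of -46.5 kcal/mol at ωB97M-V/def2-TZVP//B3LYP-D3(BJ)/def2-SVP in the gas phase, in electronic energy, between the minima at the two ends of the path.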